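Notes to self on the loss of a hydrogen molecule from `CN[C@@H](C)C#N`. What the forecaster could see: the drawn structures, the list of bonds that change, the level and the medium. What it could not see: any energy, any length, any bond order. The labelled step is `C[C@@H:3](C#N)[NH:2][CH3:9]>>C[C:3](=C=[N-])[NH:2][CH2+:9].[H][H]`.

Reading the drawing. C3 carries a methyl group, the cyano group, H3 and the amine nitrogen N2. C9 is the methyl carbon on N2, and H9 is one of its hydrogens. In this step C3-H3 breaks, C9-H9 breaks, and H9-H3 forms. The products as drawn are `[H][H]` and `[CH2+:9][NH:2][C:3](C)=C=[N-]`, which has a formal positive charge on C9 and a formal negative charge on the nitrogen of the former cyano group.

Now the forecast, before any numbers. The forecaster reasoned that H3 would leave C3 with its electron pair (a mistake, since the drawn charges mean that H3 formally leaves as a proton), with the cyano group expected to take up the negative charge. It reasoned that H9 would leave C9 as a proton (also a mistake, since the positive charge drawn on C9 means that H9 formally leaves as a hydride), and that the lone pair on N2 would be the only support for the carbon left behind. The forecaster pictured a fragment with opposite charges at its two ends, which it thought would be costly to make from a saturated aminonitrile with no medium around it. The forecaster argued that two carbon-to-hydrogen bonds would have to be given up for one new bond between the hydrogens, and it concluded that the barrier should be very high. The forecaster inferred that the transition state should be late, with both breaking bonds expected to be much stretched. The bond at C3 was expected to be less stretched than the one at C9, because the forecaster thought charge could build at C3 at the start while the other end would form only as H9 was almost gone.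

On to the calculation, geometry to begin with. The minimum has C9-H9 measuring 1.11 Å at the reactant end of the path and C3-H3 measuring 1.12 Å. The optimised saddle point, which carries a single imaginary frequency of 944i cm-1, has C9-H9 measuring 1.67 Å at the transition state. The forecast of 1.65 Å for C9-H9 came out 0.02 Å too short, which counts as a hit. Across N2, the same structure shows C3-H3 measuring 1.69 Å. For that length, the forecast of 1.50 Å for C3-H3 came out 0.19 Å too short. Side by side, C9-H9 at the transition state, 1.67 Å, and C3-H3, 1.69 Å, are about the same. The new bond appears as H9-H3 measuring 0.93 Å at the transition state, against H9-H3 measuring 0.76 Å at the product end of the path.

Next question: how far has each bond come? One convention to note: charges are IAO charges and bond orders are Wiberg bond orders in the IAO basis, at B3LYP-D3(BJ)/def2-SVP. For the methyl end, C9-H9 stands at 64% of its change in bond order at the transition state. For the carbon next to the cyano group, C3-H3 stands at 66% of its change in bond order, and H9-H3 stands at 60% of its change in bond order. As a single figure, on average the three forming and breaking bonds stand at 63% of their change in bond order. I also want to remember a synchronicity of 0.97 at the transition state, and that the path runs in one stage. A bond that only changes its computed order shows up as C9-N2 with a bond order of 1.30 at the transition state, though it is drawn single on both sides; in the drawing, the bond from C3 to the cyano carbon goes from single to double, and the cyano triple bond becomes double. Where the saddle point sits on the path: the blind forecast that the transition state would be late holds: the saddle point is late.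

Finally, how high is it? The convention for energies in these notes: unless something else is named, an energy here is an electronic energy at ωB97M-V/def2-TZVP on geometries from B3LYP-D3(BJ)/def2-SVP in the gas phase, and a barrier is counted from the minimum at the reactant end of the path. The far end of the path comes with a 51.6 kcal/mol reaction energy in electronic energy between the minima at the two ends of the path at ωB97M-V/def2-TZVP//B3LYP-D3(BJ)/def2-SVP in the gas phase. For a look at other levels, the geometry level itself has a 59.9 kcal/mol barrier in electronic energy above the minimum at the reactant end of the path at B3LYP-D3(BJ)/def2-SVP in the gas phase. A second functional on the same geometries returns a 69.4 kcal/mol barrier in electronic energy above the minimum at the reactant end of the path at M06-2X/def2-TZVP//B3LYP-D3(BJ)/def2-SVP in the gas phase. The number to keep is a 69.5 kcal/mol barrier in electronic energy above the minimum at the reactant end of the path at ωB97M-V/def2-TZVP//B3LYP-D3(BJ)/def2-SVP in the gas phase. The blind forecast of 92.0 kcal/mol for the barrier in electronic energy above the minimum at the reactant end of the path at ωB97M-V/def2-TZVP//B3LYP-D3(BJ)/def2-SVP in the gas phase came out 22.5 kcal/mol too high.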